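`C/[C:8](O)=[N:1]\[CH:9]=[CH:7]\C`

The ring of atoms in which the bonds change has four members at the saddle point of this step, namely C8, N1, C9 and C7: `C/[C:8](O)=[N:1]\[CH:9]=[CH:7]\C>>C[C:8]1(O)[N:1]=[CH:9][CH:7]1C`. The steps classed with this one are steps that start from one molecule, taken from a public data set and computed anew; they share one pattern of bonds with it: a carbon-carbon bond forms, a carbon-nitrogen single bond becomes a double bond, a carbon-carbon double bond becomes a single bond and a carbon-nitrogen double bond becomes a single bond. For the class it counts which bonds change and which of them share an atom, nothing else in the molecule; no member has more than 10 non-hydrogen atoms.

What is the reactant? It is an open-chain molecule whose reacting atoms run in the order C8, N1, C9, C7. A double bond joins C8 to N1, a single bond joins N1 to C9, and a double bond joins C9 to C7. The two double bonds thus stand on either side of N1.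

What sits at these four atoms? C8, at one end of the chain, bears a methyl group and a hydroxyl group. C7, at the other end, bears a methyl group and one hydrogen. C9 bears one hydrogen. N1 bears nothing beyond its two bonds to carbon.

Which bonds change? C8-C7 forms and joins the two ends of the chain. C9-C7 drops to a single bond, C9-N1 rises to a double bond, and C8-N1 drops to a single bond.

What is new in the product? It is a cyclic imine, with a ring of three carbons and one nitrogen. C8 and C7 are now saturated ring carbons, bonded to each other.

The two barriers told here count from the minimum at the reactant end of the path; in this class one molecule passes through the saddle point; all at B3LYP-D3(BJ)/def2-SVP in the gas phase, the geometries and harmonic frequencies too. No vibration is ever at rest; what all of them keep at absolute zero is the zero-point energy, and its change enters the barrier. With zero-point energy the barrier of this step reads 41.2 kcal/mol, in electronic energy 42.3 kcal/mol: they differ by the correction, -1.1 kcal/mol. Among 190 steps of this class the correction runs from -1.7 kcal/mol to -0.4 kcal/mol in four cases of five, with -0.9 kcal/mol as its median; the step told here lies inside that range. Taking 0.9 kcal/mol off the electronic barrier of each of these steps gave the one with zero-point energy to within 0.8 kcal/mol in at least four cases in five: the margin to keep. Here: 42.3 kcal/mol less 0.9 kcal/mol leaves 41.4 kcal/mol, against 41.2 kcal/mol computed: 0.2 kcal/mol apart, inside the margin.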